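What the forecaster could see was the drawn step, its changing bonds, the level and the medium; what it could not see was any number of the calculation, neither an energy nor a length. The step as drawn is `C1CC[C@@H](C#N)N1C(C[N:8]([C@@H](C)Cn1c2ccccc2cc1C)CCC[CH2:4][Br:7])=O>>C1C[N+:8]([CH2:4]C1)([C@H](Cn1c2c(cc1C)cccc2)C)CC(=O)N1[C@H](C#N)CCC1.[Br-:7]`. The step is a displacement of bromide by an amine of the same chain, which closes a ring. In the reactant, N8 is a tertiary amine nitrogen with three carbon substituents: a four-carbon chain ending in C4, which bears Br7; a branched chain joined to a methylindole; and a methylene joined to an amide carbonyl. The amide nitrogen belongs to a pyrrolidine ring that carries a cyano group. N8-C4 forms and C4-Br7 breaks. The product is a cation with a new five-membered ring of one nitrogen and four carbons, and bromide is the anion.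

The forecaster reasoned that a neutral reactant giving a cation and an anion would build up separated charge at the saddle point, and it judged this the main cost. The forecaster judged bromide a good leaving group and C4 an open primary carbon, which should lower that cost. It reasoned that the branched group at N8 and the nearby amide carbonyl should reduce the nucleophilicity of N8. It thought that the large polarisable molecule might stabilise the developing bromide. The forecaster weighed these opposing features and concluded on one figure for the barrier. The forecaster expected a late transition state because of the charge separation. It expected C4-Br7 to be stretched well beyond its normal length. It expected N8-C4 to be fairly short but clearly longer than a finished bond.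

Both energies and geometries were produced by OrbMol v2 (a neural network potential). The zero is the starting minimum, with gas-phase electronic energy, unless noted. For the step as a whole, the calculation arrives at a reaction energy that comes to -5.9 kcal/mol between the minima at either end, the products staying together as an ion pair. The climb comes out as a barrier of 25.8 kcal/mol. The blind forecast of 23.0 kcal/mol for the barrier turned out 2.8 kcal/mol too low. The path started from one initial conformer.

The geometries come next. The scale for the new bond is N8-C4 at 1.54 Å at the product end. Wiberg bond orders are those of GFN2-xTB. The new bond shows a bond order of 0.30 for N8-C4 in the transition state, and the geometry has N8-C4 of length 2.09 Å in the transition state. The forecast of 2.05 Å for N8-C4 was 0.04 Å too short. For the bond to bromine, the computed structure has C4-Br7 measuring 1.96 Å at the reactant end of the path. Beside it stand a bond order of 0.57 for C4-Br7 at the transition state and C4-Br7 at 2.48 Å at the saddle. The guess of 2.60 Å for C4-Br7 came out 0.12 Å too long. By these bond orders and lengths, the transition state lies earlier than the forecaster expected. The potential was fitted to ωB97M-V in def2-TZVPD.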